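Let me read the drawing. The step is `[N-:4]=[N+:5]=[O:3].COC[CH:7]=[CH2:1]>>COC[C@H:7]1[N:4]=[N:5][O:3][CH2:1]1`. The double bond of the alkene runs between C1 and C7. C1 is a methylene end of the alkene. C7 carries one hydrogen and the methoxymethyl group. The ether oxygen of that group stands one carbon away from C7. On the other partner, N5 sits in the centre with the formal positive charge. N4 is the end with the formal negative charge. O3 is the other end and has no formal charge.

As drawn, from left to right, this step is a 1,3-dipolar cycloaddition of nitrous oxide to an alkene.

I map the atoms now. O3-C1 is a new bond, joining the oxygen end to the methylene end. N4-C7 is a new bond, joining the nitrogen end to the substituted carbon. So two bonds form, and C1, C7, N4, N5 and O3 close a ring of five atoms. In the ring, O3 stands next to C1 and N4 next to C7. C1-C7 drops to a single bond. O3-N5 drops to a single bond. The methoxymethyl group stays on C7, outside the ring.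

That is the whole map. Heights and positions on the path have to come from the calculation. I fix my terms here. Unless the sentence names something else, read every energy as electronic energy at B3LYP-D3(BJ)/def2-SVP in the gas phase and every barrier as measured from the complex of the two partners. Also, by bond order is meant the Wiberg bond order in the IAO basis.

Where does the transition state lie? The transition state is reached at 47% of the stretch of the path in which the bonds change. I look at O3-C1 and N4-C7 there: at 47% of the stretch of the path in which the bonds change, the electronic energy at B3LYP-D3(BJ)/def2-SVP in the gas phase is 26.4 kcal/mol above the complex of the two partners, with O3-C1 at 2.07 Å (bond order 0.35), N4-C7 at 2.01 Å (0.44).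

How high is the barrier? The calculation puts it at a 26.4 kcal/mol barrier in electronic energy above the complex of the two partners at B3LYP-D3(BJ)/def2-SVP in the gas phase. Beside it stands a 30.7 kcal/mol barrier in electronic energy above the complex of the two partners at ωB97M-V/def2-TZVP//B3LYP-D3(BJ)/def2-SVP in the gas phase.

How far have the two forming bonds come at the transition state? The two forming bonds have made 41% of their change in bond order at the transition state, on average: by that measure (under 40% early, over 60% late) it is central; where it lies on the way, in per cent of the stretch, is another measure.

I note the overall shape too: the path has a single stage.

I stay with O3-C1 and N4-C7 and go on along the path. At 97% of the stretch of the path in which the bonds change, the electronic energy at B3LYP-D3(BJ)/def2-SVP in the gas phase is 1.6 kcal/mol above the complex of the two partners, with O3-C1 at 1.56 Å (bond order 0.86), N4-C7 at 1.57 Å (0.91). At 97% of that stretch the path is not yet at its end: the energy there lies 5.4 kcal/mol above the minimum at the product end of the path. The calculation finds a reaction energy of -3.8 kcal/mol in electronic energy between the minima at the two ends of the path at B3LYP-D3(BJ)/def2-SVP in the gas phase.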